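How far along its path does the saddle point of the step `O=[C:2]1[O:6][C@@H:1]2[CH:3]=[CH:4][C@@:8]1(F)[C:11](CO)=[CH:9]2>>O=[C:2]=[O:6].OC[c:11]1[c:8](F)[cH:4][cH:3][cH:1][cH:9]1` lie, and where does that place stand among the steps of its class?

The bonds that have to be broken are C8-C2 and C1-O6; between atoms that start apart, none has to be made. These two bonds tie C2 and O6 to the rest of the reactant. The step drawn here, read from left to right, is a retro-Diels-Alder loss of carbon dioxide from the bicyclic adduct of a 2-pyrone and an alkyne.

The reactant `O=[C:2]1[O:6][C@@H:1]2[CH:3]=[CH:4][C@@:8]1(F)[C:11](CO)=[CH:9]2` has two bridgehead carbons, C1 and C8, joined by three bridges of two atoms each. C3 and C4 form one bridge, C3 attached to C1 and C4 to C8, and a double bond joins them. C9 and C11 form another, C9 attached to C1 and C11 to C8, again with a double bond between them. O6 and C2 form the third: O6 is attached to C1, C2 is attached to C8, and C2 carries a carbonyl oxygen, so this bridge is a cyclic ester link.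

The two ends of the breaking bonds carry different groups. C8 holds a fluorine atom and no hydrogen; its other three bonds run to C2, C4 and C11. C1 holds one hydrogen; its other three bonds run to O6, C3 and C9. Next to C8, C11 carries a hydroxymethyl group. C3, C4 and C9 each carry one hydrogen.

Once C8-C2 and C1-O6 are gone, C2 and O6 leave with the carbonyl oxygen as `O=[C:2]=[O:6]`, and O6-C2 rises to a double bond. The six remaining carbons, C1, C3, C4, C8, C11 and C9, make up the benzene ring of `OC[c:11]1[cH:9][cH:1][cH:3][cH:4][c:8]1F`. C8-C4, C8-C11, C3-C1 and C1-C9, drawn single in the reactant, gain double-bond character in that ring, and C4-C3 and C11-C9, drawn double in the reactant, become ring bonds of the same kind. The fluorine atom stays on C8 and the hydroxymethyl group stays on C11, so the two stand on neighbouring ring carbons, and the hydrogen stays on C1.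

Energies are electronic, at B3LYP-D3(BJ)/def2-SVP in the gas phase, counted from the minimum at the reactant end of the path; how far a bond has come means the share made of its change in Wiberg bond order between the path's two ends. The step has a barrier of 12.4 kcal/mol and a reaction energy of -57.9 kcal/mol. The saddle point in numbers: C8-C2 1.74 Å (bond order 0.63) and C1-O6 1.91 Å (bond order 0.47). 37%: so far, on the mean, the two breaking bonds have come at the saddle point; over 372 steps of the class, computed alike, the median is 39%, and the middle eight tenths run from 36% to 41%: this step lies at the lower edge of that span, within a point of its end. Halved at the median of their reaction energies, -53.4 kcal/mol, these steps show a median of 39% at the saddle points of the more downhill half and of 39% in the other half: within a point of each other: in this class the two halves do not part; this step is of the more downhill half. Three classes, computed alike and ordered by their median reaction energies, each with that median and, behind it, the median of how far the bonds have come at its saddle points: this step's class, 372 steps: -53.4 kcal/mol, 39%; an electrocyclic ring opening of a cyclobutene, 210 steps: -9.5 kcal/mol, 45%; a 1,5-electrocyclisation of a vinyldiazo compound to a 3H-pyrazole, 81 steps: -4.2 kcal/mol, 41%. In 0 of every 100 steps of this step's class the bond that stands in C8-C2's place is further along at the saddle point than the one in C1-O6's, in 83 the other way round; in 17 the two are level or no call can be made; in this step C1-O6 is the further along. Within 3 points of the median of this step's class: there lie eight of ten or more of its steps, and so much a next step of the class has to allow for. At the more reliable ωB97M-V/def2-TZVP the median reaction energy for the 1,5-electrocyclisation of a vinyldiazo compound to a 3H-pyrazole would be about -11 kcal/mol in place of -4.2 kcal/mol.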